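`[OH+]=C(/[CH:9]=[CH:1]/Cl)/[CH:6]=[CH:2]/c1ccccc1`

Notes for later: one cation, two arms, one new bond. Start with what sits where. The central carbon carries an oxygen, drawn double to it, with a hydrogen on that oxygen, and the formal positive charge stands on the oxygen. Two arms leave the central carbon. One arm runs through C9 to C1 as a carbon-carbon double bond, and C1 bears a chlorine atom and a hydrogen. The other arm runs through C6 to C2, again as a carbon-carbon double bond, and C2 bears a phenyl group and a hydrogen. C9 and C6 each carry one hydrogen. So chlorine and phenyl stand on the two outer carbons, the ones that meet.

The step as drawn is `[OH+]=C(/[CH:9]=[CH:1]/Cl)/[CH:6]=[CH:2]/c1ccccc1>>OC1=[CH:6][C@H:2](c2ccccc2)[C@@H:1](Cl)[CH+:9]1`.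

The step drawn here, read from left to right, is a Nazarov cyclisation.

The product as drawn holds a five-membered ring. Going round it, one meets the oxygen-bearing carbon, C6, C2, C1 and C9. Chlorine stays on C1 and the phenyl group stays on C2, and the phenyl ring itself is drawn alike on both sides. C1 now has four partners: chlorine, hydrogen, C2 and C9. C2 has phenyl, hydrogen, C1 and C6. The oxygen is a neutral hydroxyl group, its carbon is drawn double to C6, and the formal positive charge stands on C9.

One bond forms, C1-C2. C1-C9 drops to a single bond. C6-C2 drops to a single bond.

For the energies, barriers are counted from the minimum at the reactant end of the path; unless something else is named they are given in electronic energy, in the gas phase, at B3LYP-D3(BJ)/def2-SVP. For the bonds, the bond orders are of Wiberg's kind, in the IAO basis.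

Take the pair C1 and C2: at 1% of the stretch of the path in which the bonds change the electronic energy at B3LYP-D3(BJ)/def2-SVP in the gas phase is 10.2 kcal/mol above the minimum at the reactant end of the path, with C1-C2 at 2.62 Å (bond order 0.07).

Where does the transition state lie? The transition state lies at 71% of the stretch of the path in which the bonds change.

How high is it? The calculation gives a 26.2 kcal/mol barrier in electronic energy above the minimum at the reactant end of the path at B3LYP-D3(BJ)/def2-SVP in the gas phase. Beside it stands a 22.5 kcal/mol barrier in electronic energy above the minimum at the reactant end of the path at ωB97M-V/def2-TZVP//B3LYP-D3(BJ)/def2-SVP in the gas phase.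

How far has the bond change come at that saddle point? Judged by how far the bond change has come at the transition state, 58% (under 40% early, over 60% late), the transition state is central; the per cent of the stretch says where it lies on the way, which is another measure.

And where does C1-C2 reach the middle of its change? C1-C2 reaches half of its change at 68% of the stretch of the path in which the bonds change.

Along the path the bonds change in one stage.

Back to the pair C1 and C2, the carbons with chlorine and the phenyl group: at 100% of the stretch of the path in which the bonds change the electronic energy at B3LYP-D3(BJ)/def2-SVP in the gas phase is 22.5 kcal/mol above the minimum at the reactant end of the path, with C1-C2 at 1.59 Å (bond order 0.88).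

The step comes with a reaction energy of 21.9 kcal/mol in electronic energy between the minima at the two ends of the path at B3LYP-D3(BJ)/def2-SVP in the gas phase.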